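The ring of atoms in which the bonds change is assembled from two molecules, drawn here with their labels: `[N-:1]=[N+:2]=[O:6].N#CCOC(=O)[CH:4]=[CH2:3]>>N#CCOC(=O)[C@@H:4]1[N:1]=[N:2][O:6][CH2:3]1`. At the transition state N1, N2, O6, C3 and C4 form a ring of five atoms, and the ester carbonyl group there is s-cis to the reacting C3-C4 double bond.

What does each molecule bring to that ring? One of them, `[N-:1]=[N+:2]=[O:6]`, is a chain of three atoms, with N1 at one end, N2 in the middle and O6 at the other end. As drawn, double bonds link the three, N1 carries the negative formal charge, N2 carries the positive one and O6 carries none. The other, `N#CCOC(=O)[CH:4]=[CH2:3]`, brings a carbon-carbon double bond. C3 is its methylene end, and C4 carries one hydrogen and the ester group.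

Which end of the chain goes to which carbon? The drawn product settles it: `N#CCOC(=O)[C@@H:4]1[N:1]=[N:2][O:6][CH2:3]1`. There O6 is bonded to C3 and N1 is bonded to C4. The product as drawn holds a five-membered ring that runs from C4 to N1, N2, O6 and C3, and back to C4. Two bonds form, O6-C3 and N1-C4.

What becomes of the bonds already present? C3-C4 drops to a single bond, and O6-N2 drops to a single bond. N1-N2 is drawn double on both sides. C4 carries four different groups in the product, and the ester group itself stays as drawn.

How high is the saddle point on the way to this ring?

Each number in a solvent rests on single points at the gas-phase geometries, in electronic energy at B3LYP-D3(BJ)/def2-SVP, and is set against the gas phase; the barrier is counted from the complex of the two partners; up to 0.5 kcal/mol counts as about the same.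

The calculation gives a barrier of 27.9 kcal/mol in the gas phase.

For acetonitrile, the conductor-like model lowers the barrier by 1.0 kcal/mol; SMD lowers it by 2.2 kcal/mol.

For toluene, the conductor-like model lowers the barrier by 0.5 kcal/mol; SMD lowers it by 1.5 kcal/mol: the first counts as about the same as in the gas phase.

Acetonitrile and toluene leave the barrier about where the other does, 0.5 kcal/mol apart, both in the conductor-like model.

The cyano group lies outside the five reacting atoms, joined to the ester oxygen through a methylene group.

The charges are IAO charges.

The labelled atoms are N1, N2 and O6 of the three-atom chain and C3 and C4 of the carbon-carbon double bond; at them O6-C3 and N1-C4 form, O6-N2 drops to a single bond, C3-C4 drops to a single bond, and N1-N2 is drawn double on both sides.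

At the transition state the labelled atoms bear 0.30 e less charge, signs aside, than at the reactant end of the path.

Take 100 steps computed alike whose labelled atoms bear over 0.10 e less charge, signs aside, at the transition state: acetonitrile in the conductor-like model lowers the barrier in 31 of them, leaves it about the same in 35 and raises it in 34; this step is among the 31 with the lower barrier; in SMD acetonitrile lowers this step's barrier.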